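Start with the reactant as drawn, `[C-:6]#[N+:3][CH2:1]CCC(=O)OC`. C1 is a methylene carbon that carries N3, and N3 is triply bonded to the terminal carbon C6. N3 bears a formal positive charge and C6 a formal negative one. On its other side, C1 is the end of a chain of three methylene groups, and the far end of that chain carries the ester group. The ester group is bonded to none of the reacting atoms.

Which bonds change on the way to `COC(=O)CC[CH2:1][C:6]#[N:3]`? In the product, C1 is bonded to C6, and N3 is the terminal atom of the chain. C1-C6 forms and C1-N3 breaks, in the same step. Both of these bonds meet at C1. The product carries no formal charges, and neither drawn structure holds a ring.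

The step drawn here, read from left to right, is a rearrangement of an isocyanide to a nitrile.

Where does the geometry of this step come from? The saddle point and the minima on both sides were optimised at B3LYP-D3(BJ)/def2-SVP, and each of the three other levels here is a single-point energy on those geometries. That leaves two open questions. What does going to each of the other levels do to the barrier, and how high is the barrier at each one?

The level is B3LYP-D3(BJ)/def2-SVP in the gas phase and the energies are given in electronic energy, unless something else is named; a barrier is counted from the reactant at its lowest located minimum.

The shifts come first, each counted from the level of the geometries. In electronic energy in the gas phase, the change from B3LYP-D3(BJ)/def2-SVP to B3LYP/6-31G(d)//B3LYP-D3(BJ)/def2-SVP lowers the barrier, counted from the reactant at its lowest located minimum, by 2.9 kcal/mol. The next level has another functional and another basis set. In electronic energy in the gas phase, the change from B3LYP-D3(BJ)/def2-SVP to M06-2X/6-311+G(d,p)//B3LYP-D3(BJ)/def2-SVP lowers the barrier, counted from the reactant at its lowest located minimum, by 4.6 kcal/mol. The remaining level again has a functional and a basis set of its own. In electronic energy in the gas phase, the change from B3LYP-D3(BJ)/def2-SVP to ωB97M-V/def2-TZVP//B3LYP-D3(BJ)/def2-SVP lowers the barrier, counted from the reactant at its lowest located minimum, by 5.6 kcal/mol.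

With the shifts told, what are the barriers themselves? On the geometries optimised at B3LYP-D3(BJ)/def2-SVP, the saddle point's and those of the minima on both sides, the barrier in electronic energy above the reactant at its lowest located minimum in the gas phase comes to 43.0 kcal/mol at B3LYP-D3(BJ)/def2-SVP, 40.1 kcal/mol at B3LYP/6-31G(d), 38.4 kcal/mol at M06-2X/6-311+G(d,p) and 37.4 kcal/mol at ωB97M-V/def2-TZVP.

What remains is the energy of the product molecule against the reactant molecule, at the same four levels. The calculation places the step at a -19.9 kcal/mol reaction energy in electronic energy between the separate, relaxed molecules of the two sides at B3LYP-D3(BJ)/def2-SVP in the gas phase. Next comes a -22.0 kcal/mol reaction energy in electronic energy between the separate, relaxed molecules of the two sides at B3LYP/6-31G(d)//B3LYP-D3(BJ)/def2-SVP in the gas phase. Then comes a -20.3 kcal/mol reaction energy in electronic energy between the separate, relaxed molecules of the two sides at M06-2X/6-311+G(d,p)//B3LYP-D3(BJ)/def2-SVP in the gas phase. The final entry is a -20.5 kcal/mol reaction energy in electronic energy between the separate, relaxed molecules of the two sides at ωB97M-V/def2-TZVP//B3LYP-D3(BJ)/def2-SVP in the gas phase.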